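`C[C:1](=O)[O:4]/[CH:6]=[CH:7]\[C:9](c1ccncc1)=[O:8]>>C[C:1](=O)[O:8]/[C:9](c1ccncc1)=[CH:7]\[CH:6]=[O:4]`

`C[C:1](=O)[O:4]/[CH:6]=[CH:7]\[C:9](c1ccccc1F)=[O:8]>>C[C:1](=O)[O:8]/[C:9](c1ccccc1F)=[CH:7]\[CH:6]=[O:4]`

Taken from left to right as drawn, the one reaction is a 1,5-shift of an acyl group between the two oxygens of an enol ester of a 1,3-dicarbonyl compound and so is the other.

The single change between the two structures is the group on C9: a 4-pyridyl group in the 4-pyridyl member and a 2-fluorophenyl group in the 2-fluorophenyl member. The 4-pyridyl group is attached to C9 through the ring carbon opposite the ring nitrogen. The 2-fluorophenyl group is attached through a ring carbon whose ring neighbour carries the fluorine. On the left-hand side of each reaction stands a ketone with C9 as its carbonyl carbon and O8 as its carbonyl oxygen, and the acetyl group, with C1 as its carbonyl carbon, sits on O4 of the enol unit O4-C6-C7. On the right-hand side stands an aldehyde with C6 as its carbonyl carbon and O4 as its carbonyl oxygen, and the acetyl group sits on O8 of the enol unit O8-C9-C7. For both members, the O8-C1 bond forms and the O4-C1 bond breaks. C9-C7 rises to a double bond, and C6-O4 rises to a double bond. O8-C9 drops to a single bond, and C7-C6 drops to a single bond. On each side the varied group stands directly on C9, an atom of the C9-C7 and O8-C9 bonds, and next to O8, the atom that gains C1. Three bonds separate C9 from O4, the atom that loses C1.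

Right-hand side less left-hand side, taken between the reactant and the product, each at its lowest located minimum: that is either member's reaction energy; the four reaction energies are electronic energies, computed for the gas phase; the structures of reactants and products were optimised once, at B3LYP-D3(BJ)/def2-SVP, and both levels use them; two reaction energies within 1.0 kcal/mol of each other are too close to call; otherwise the more negative one is named as the lower. For the reaction energy at B3LYP/def2-SVP the calculation returns 3.5 kcal/mol for the 4-pyridyl member and 1.3 kcal/mol for the 2-fluorophenyl member, so that the 2-fluorophenyl member lies 2.2 kcal/mol lower. The 4-pyridyl member has a reaction energy of 1.2 kcal/mol at B3LYP-D3(BJ)/def2-SVP, the 2-fluorophenyl member one of 1.3 kcal/mol; the two differ by 0.1 kcal/mol: too close to call. Subtracting the 4-pyridyl member's reaction energy from the 2-fluorophenyl member's gives the energy of a formal exchange: the 2-fluorophenyl member's reaction forwards, the 4-pyridyl member's backwards. From B3LYP/def2-SVP to B3LYP-D3(BJ)/def2-SVP, -2.3 kcal/mol is the shift of the 4-pyridyl member's reaction energy and 0.0 kcal/mol that of the 2-fluorophenyl member's; the difference reads -2.2 kcal/mol at B3LYP/def2-SVP and +0.1 kcal/mol at B3LYP-D3(BJ)/def2-SVP and so changes by 2.3 kcal/mol. In this class, where 311 pairs of 235 reactions are counted, a pair's difference changes by a median of 0.3 kcal/mol, against 0.6 kcal/mol for a reaction energy alone, both as sizes; in eight pairs out of ten the change is 1.0 kcal/mol or less; ranking is possible at B3LYP/def2-SVP for 104 pairs: at B3LYP-D3(BJ)/def2-SVP the ranking comes out the same in 61, opposite in 2, too close to call in 41; this pair is part of that count. If the pair is a new one of this class, the difference at B3LYP-D3(BJ)/def2-SVP can be put equal to the one at B3LYP/def2-SVP, a rule that is off by 1.0 kcal/mol or less eight times out of ten; the ranking is kept in 61 of 104 ranked pairs; single reaction energies are shifted at least twice as much, 0.6 kcal/mol against 0.3 kcal/mol in the median; whether either level is right in itself, these counts do not say. This pair: a change of 2.3 kcal/mol in the difference, outside the 1.0 kcal/mol that covers eight pairs in ten; the ranking that can be given at B3LYP/def2-SVP, with the 2-fluorophenyl member lower, is too close to call at B3LYP-D3(BJ)/def2-SVP.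

How often such an estimate holds was counted on some computed cases of the class; for further cases it may hold less often.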